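`C[N:9]([CH:5]=O)[CH2:8]C`

C5-H8 has to be made, and C8-H8 and N9-C5 have to be broken, in the step `C[N:9]([CH:5]=O)[CH2:8]C>>C/[N:9]=[CH:8]\C.O=[CH2:5]`. Steps of two public data sets, computed anew, with the same pattern of forming, breaking and order-changing bonds between the same elements make up its class.

What is the reactant? The molecule `C[CH2:8][N:9](C)[CH:5]=O` is a tertiary formamide. Its nitrogen N9 carries three groups: a methyl group, an ethyl group and the formyl group. The formyl carbon C5 bears oxygen through a double bond, bears one hydrogen, and has its remaining bond to N9. C8 is the methylene carbon of the ethyl group: it is attached to N9, to the terminal methyl group and to two hydrogens, and H8 is the one of these two that reacts.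

Where does H8 go? C8-H8 breaks and C5-H8 forms, so this hydrogen passes between two carbons that are both attached to N9 in the reactant.

What happens at the nitrogen? N9-C5 breaks, and that frees the formyl carbon from N9. C8-N9 rises to a double bond. No bond to either methyl group changes, and the bond from C5 to oxygen is drawn double on both sides.

What shape do the reacting atoms take at the saddle point? There C5, H8, C8 and N9 form a ring of four atoms.

What comes out? One molecule gives two, and no atom carries a formal charge in any of the three species as drawn. The imine `C/[CH:8]=[N:9]\C` has the new double bond, with C8 now bearing a methyl group and one hydrogen. Formaldehyde, `[CH2:5]=O`, has the former H8 on C5 beside the hydrogen that C5 already bore.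

Counted from the minimum at the reactant end of the path: electronic energies, gas phase, geometries from B3LYP-D3(BJ)/def2-SVP throughout. Between B3LYP/def2-SVP and B3LYP-D3(BJ)/def2-SVP this step's barrier moves by -0.5 kcal/mol: from 89.6 kcal/mol to 89.1 kcal/mol. Eight of ten of the 86 steps of its class computed alike show a move between -0.7 kcal/mol and +0.2 kcal/mol, with a median of -0.3 kcal/mol: this step lies inside that span. The class's median move, -0.3 kcal/mol, is small: what counts on a next step of this class computed alike is the allowance: the barrier at B3LYP/def2-SVP with the median added came within 0.5 kcal/mol of the barrier at B3LYP-D3(BJ)/def2-SVP in eight of ten or more of these steps. For this step too the sum came within the allowance: 89.3 kcal/mol, 0.2 kcal/mol from its barrier at B3LYP-D3(BJ)/def2-SVP; without the median added the miss is 0.5 kcal/mol; this step is one of the 86 steps counted.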